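Start with what hangs on the reacting atoms. The nitrile oxide `[O-:9][N+:3]#[C:7]c1cccc(F)c1` has the chain C7, N3, O9: C7 carries the fluorophenyl ring, N3 sits in the middle with the formal plus charge, and O9 is a bare terminal oxygen with the formal minus charge. The alkene `[CH2:4]=[C:1](C)F` has two unlike ends: C1 bears a methyl group and a fluorine, and C4 is a bare methylene.

Two ends can meet two ends in two ways, and each way has the reacting atoms forming a ring of five atoms. On the substituted carbon at oxygen path, C7-C4 forms and O9-C1 forms: `Fc1cccc([C:7]#[N+:3][O-:9])c1.C[C:1](F)=[CH2:4]>>C[C@:1]1(F)[O:9][N:3]=[C:7](c2cccc(F)c2)[CH2:4]1`. On the substituted carbon at carbon path the pairing is crossed, with C7-C1 and O9-C4 forming: `Fc1cccc([C:7]#[N+:3][O-:9])c1.C[C:1](F)=[CH2:4]>>C[C@@:1]1(F)[C:7](c2cccc(F)c2)=[N:3][O:9][CH2:4]1`. In `C[C@@:1]1(F)[CH2:4][C:7](c2cccc(F)c2)=[N:3][O:9]1` the ring reads C1, O9, N3, C7, C4, with the fluorine-bearing carbon bonded to oxygen. In `C[C@:1]1(F)[CH2:4][O:9][N:3]=[C:7]1c1cccc(F)c1` it reads C1, C7, N3, O9, C4, with that same carbon bonded to the aryl-bearing carbon. Either way C1-C4 drops to a single bond and N3-C7 drops from a triple to a double bond.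

The forecaster reasoned that the aryl-bearing C7 should pair with the bare methylene C4. That would leave C1 to the slim oxygen end. The forecaster argued that putting C7 onto C1 would raise that transition state. The forecaster also thought that the methyl and the fluorine on C1 would polarise the alkene and place the largest occupied-orbital coefficient on C4. It reasoned that C7 would be the most electrophilic site of the nitrile oxide, so the main orbital overlap should be C7 with C4. The forecaster expected that the substituted carbon at oxygen path would have the lower barrier. The forecaster expected that the gap between the two barriers would be more than marginal, since both preferences should reinforce each other.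

Barriers next: what follows is electronic energy at ωB97M-V/def2-TZVP on geometries from B3LYP-D3(BJ)/def2-SVP in the gas phase wherever nothing else is named, with each barrier counted from the separated molecules. The blind forecast that the substituted carbon at oxygen path would have the lower barrier holds: the barrier in electronic energy above the separated molecules at ωB97M-V/def2-TZVP//B3LYP-D3(BJ)/def2-SVP in the gas phase on the substituted carbon at oxygen path, 14.3 kcal/mol, is lower than that on the substituted carbon at carbon path, 18.9 kcal/mol. On the size of the split, the blind forecast of 4.0 kcal/mol for the gap by which the substituted carbon at oxygen path would lie below the other, both barriers taken in electronic energy above the separated molecules at ωB97M-V/def2-TZVP//B3LYP-D3(BJ)/def2-SVP in the gas phase, came out 0.6 kcal/mol too small, which counts as a hit. In the calculation, the barrier in electronic energy above the separated molecules at ωB97M-V/def2-TZVP//B3LYP-D3(BJ)/def2-SVP in the gas phase of the substituted carbon at oxygen path lies 4.6 kcal/mol below that of the substituted carbon at carbon path, and the substituted carbon at oxygen path is favoured over the substituted carbon at carbon path, of the paths computed.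

What separates the two saddle points? Bonds and charges come next, and the bond orders are of Wiberg's kind, in the IAO basis and the charges are IAO charges, at B3LYP-D3(BJ)/def2-SVP. The transition state is early in both paths. For the new bonds, the mean share of their change in bond order that the two forming bonds have made at the transition state of the substituted carbon at oxygen path, 23%, is smaller than that at the transition state of the substituted carbon at carbon path, 30%. How evenly do the two forming bonds share the work on each path? The synchronicity at the transition state of the substituted carbon at carbon path, 0.93, is larger than that at the transition state of the substituted carbon at oxygen path, 0.76.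

Now the ends of the nitrile oxide. At the aryl-bearing carbon, the charge on C7 at the transition state of the substituted carbon at carbon path, 0.02 e, and that at the transition state of the substituted carbon at oxygen path, 0.04 e, are about the same. At the terminal oxygen, the charge on O9 at the transition state of the substituted carbon at carbon path, -0.29 e, is more positive than that at the transition state of the substituted carbon at oxygen path, -0.33 e. The alkene carbons are the other half of the picture. The substituted carbon at oxygen path shows C4 with a charge of -0.37 e at the transition state of the substituted carbon at oxygen path and C1 with a charge of 0.34 e. The substituted carbon at carbon path shows C4 with a charge of -0.28 e at the transition state of the substituted carbon at carbon path and C1 with a charge of 0.27 e.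

Then the two ring products against the starting molecules: the reaction energy in electronic energy between the separate, relaxed molecules of the two sides at ωB97M-V/def2-TZVP//B3LYP-D3(BJ)/def2-SVP in the gas phase on the substituted carbon at oxygen path, -58.3 kcal/mol, is lower than that on the substituted carbon at carbon path, -46.7 kcal/mol. The geometry's own level gives a second pair of barriers: the barrier in electronic energy above the separated molecules at B3LYP-D3(BJ)/def2-SVP in the gas phase on the substituted carbon at oxygen path, 9.3 kcal/mol, is lower than that on the substituted carbon at carbon path, 13.5 kcal/mol.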